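In this case the forecaster could see the structures, the bonds that change, the level, the medium and what was asked. It could see no number of the calculation, so every energy and every length in its account began as an estimate. The reaction under discussion is `COC(=O)[CH-:3][N+:1](=O)[O-].C[C:6](C)=[CH:2][CH:9]=[O:8]>>COC(=O)[C@@H:3]([N+:1](=O)[O-])[C:6](C)(C)/[CH:2]=[CH:9]\[O-:8]`. The step drawn here, read from left to right, is a conjugate addition to an unsaturated carbonyl compound. Partner A is `COC(=O)[CH-:3][N+:1](=O)[O-]`, which bears N1 and C3, and partner B is `C[C:6](C)=[CH:2][CH:9]=[O:8]`, which bears C2, C6, O8 and C9.

The drawn structures fix the connectivity. C3 carries the nitro group through N1, the ester group and one hydrogen, and it bears the formal negative charge. C6 carries two methyl groups and is double-bonded to C2, and C2 is joined to C9, the carbonyl carbon that carries O8. The new bond is C3-C6. On the product side, C6-C2 drops to a single bond, C2-C9 rises to a double bond and C9-O8 drops to a single bond, with the negative charge on O8. C6 ends with four carbon neighbours.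

The forecaster reasoned that the nitro and ester groups on C3 would spread its negative charge and leave a weak nucleophile. It reasoned that the two methyl groups on C6 would resist the attack and make that carbon a poor electrophile. The forecaster argued that both factors would push the barrier up, and that a free energy counted from separated molecules would also carry a penalty for bringing two molecules together. The forecaster guessed a figure for the free-energy barrier from these factors. The forecaster concluded that such partners would need the new bond to be substantially formed before charge transfer to O8 was complete. The forecaster inferred that the transition state would be central. The forecaster guessed a length for C3-C6 from a forming bond between two trigonal carbons at that stage.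

The calculation starts with the course of the step: the path runs in one stage. The product structure closes the path with a C3-C6 distance of 1.61 Å at the product end of the path. The saddle point has a C3-C6 distance of 1.97 Å at the transition state. The forecast of 2.05 Å for C3-C6 came out 0.08 Å too long, which counts as a hit.

How far have the bonds come at that point? By bond order is meant the Wiberg bond order in the IAO basis, by charge the IAO charge, at B3LYP-D3(BJ)/ma-def2-SVP (with p functions on hydrogen). The forming bond shows a C3-C6 bond order of 0.52 at the transition state, and C3-C6 stands at 60% of its change in bond order. Along the drawn chain the structure has a C6-C2 bond order of 1.25, a C2-C9 bond order of 1.40 and a C9-O8 bond order of 1.51. Beside them stands a C3-N1 bond order of 1.06. On the position of the saddle point along the path, the blind forecast that the transition state would be central holds: this is a central transition state.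

What remains is the energy of the step. The level is M06-2X/def2-TZVP//B3LYP-D3(BJ)/ma-def2-SVP (with p functions on hydrogen) in a conductor-like polarizable continuum model of dimethyl sulfoxide and the energies are given in free energy (low modes after Grimme, 1 M), unless something else is named; a barrier is counted from the separated molecules; the geometries were optimised in that medium too. The frontier levels begin with the HOMO of partner A at -6.1 eV at B3LYP-D3(BJ)/ma-def2-SVP (with p functions on hydrogen) and the LUMO of partner A at -1.4 eV at B3LYP-D3(BJ)/ma-def2-SVP (with p functions on hydrogen). For the other molecule the values are the HOMO of partner B at -7.2 eV at B3LYP-D3(BJ)/ma-def2-SVP (with p functions on hydrogen) and the LUMO of partner B at -2.0 eV at B3LYP-D3(BJ)/ma-def2-SVP (with p functions on hydrogen). Set across the two molecules, the gap from the HOMO of partner B to the LUMO of partner A at B3LYP-D3(BJ)/ma-def2-SVP (with p functions on hydrogen), 5.8 eV, is larger than the gap from the HOMO of partner A to the LUMO of partner B at B3LYP-D3(BJ)/ma-def2-SVP (with p functions on hydrogen), 4.1 eV.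

Reshaping the two molecules for the saddle point is the next item, and here the electronic distortion energy of partner B at B3LYP-D3(BJ)/ma-def2-SVP (with p functions on hydrogen) in a conductor-like polarizable continuum model of dimethyl sulfoxide, 21.7 kcal/mol, is larger than that of partner A, 8.5 kcal/mol. The balance of that cost with the attraction between the reshaped molecules can be stated directly: the 8.5 kcal/mol of electronic energy to distort partner A, the 21.7 kcal/mol of electronic energy to distort partner B and the electronic interaction energy of -16.9 kcal/mol between them add up to the barrier of 13.3 kcal/mol in electronic energy above the separated molecules at B3LYP-D3(BJ)/ma-def2-SVP (with p functions on hydrogen) in a conductor-like polarizable continuum model of dimethyl sulfoxide.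

Between the two ends of the step stands a reaction energy in free energy (low modes after Grimme, 1 M) between the separate, relaxed molecules of the two sides at M06-2X/def2-TZVP//B3LYP-D3(BJ)/ma-def2-SVP (with p functions on hydrogen) in a conductor-like polarizable continuum model of dimethyl sulfoxide that comes to 18.8 kcal/mol. The height that the step has to clear is a 27.4 kcal/mol barrier in free energy (low modes after Grimme, 1 M) above the separated molecules at M06-2X/def2-TZVP//B3LYP-D3(BJ)/ma-def2-SVP (with p functions on hydrogen) in a conductor-like polarizable continuum model of dimethyl sulfoxide. The blind forecast of 19.0 kcal/mol for the barrier in free energy (low modes after Grimme, 1 M) above the separated molecules at M06-2X/def2-TZVP//B3LYP-D3(BJ)/ma-def2-SVP (with p functions on hydrogen) in a conductor-like polarizable continuum model of dimethyl sulfoxide came out 8.4 kcal/mol too low.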